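`Brc1ccc([NH2+:7][BH3-:1])cc1.COC[N:4]=[CH2:2]`

The bonds to be made are H7-N4 and H1-C2, and the bonds to be broken are H7-N7 and B1-H1, in the reaction `Brc1ccc([NH2+:7][BH3-:1])cc1.COC[N:4]=[CH2:2]>>Brc1ccc([NH:7][BH2:1])cc1.COC[NH:4][CH3:2]`. As drawn, from left to right, this step is a transfer of two hydrogens from an amine borane to an imine.

In the amine borane `[BH3-:1][NH2+:7]c1ccc(Br)cc1`, N7 stands on an aromatic ring that bears bromine in the para position. N7 carries a formal positive charge, B1 carries a formal negative charge, and the two atoms are bonded to each other. H7 sits on N7 and H1 on B1. The imine `[CH2:2]=[N:4]COC` has a double bond between C2 and N4, with a methylene end at C2 and a methoxymethyl group on N4. As drawn, H7 has to pass from nitrogen N7 to nitrogen N4, and H1 has to pass from boron B1 to carbon C2. The amine borane gives up H7 and H1, and the imine takes them up at N4 and C2. On the right of the arrow, C2-N4 drops to a single bond, N7 and B1 remain joined in `BNc1ccc(Br)cc1`, and both `BNc1ccc(Br)cc1` and `CNCOC` are neutral as drawn. The structures leave two matters open for this discussion: where the transition state stands on the path, and how the changes in these four bonds are timed.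

What follows is electronic energy at B3LYP-D3(BJ)/def2-SVP in the gas phase, with each barrier counted from the complex of the two partners, wherever nothing else is named. Bond orders are Wiberg bond orders in the IAO basis. The path has a single stage.

Consider H7 and H1 with their four neighbours N7, N4, B1 and C2: at 24% of the stretch of the path in which the bonds change, the electronic energy at B3LYP-D3(BJ)/def2-SVP in the gas phase is 9.4 kcal/mol above the complex of the two partners, with H7-N4 at 1.61 Å (bond order 0.16), H1-C2 at 1.96 Å (0.08), H7-N7 at 1.06 Å (0.72), B1-H1 at 1.24 Å (0.88).

Where does the transition state lie? The transition state comes at 49% of the stretch of the path in which the bonds change. How far have the four bonds moved at that point? The four forming and breaking bonds have made 36% of their change in bond order at the transition state, on average: by that measure (under 40% early, over 60% late) it is early; where it lies on the way, in per cent of the stretch, is another measure. How high does that saddle point stand? Its height comes to a 14.6 kcal/mol barrier at B3LYP-D3(BJ)/def2-SVP in the gas phase, in electronic energy, above the complex of the two partners, next to a 19.6 kcal/mol barrier at ωB97M-V/def2-TZVP//B3LYP-D3(BJ)/def2-SVP in the gas phase, in electronic energy, above the complex of the two partners.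

Do the forming bonds H7-N4 and H1-C2 change one after the other? In the calculation, along the path H7-N4 and H1-C2 change together. And the two bonds that break, H7-N7 and B1-H1, how do they stand at the saddle point? H7-N7 and B1-H1 are about equally far along at the transition state.

Back to H7 and H1, now with N4 and C2 in view: at 96% of the stretch of the path in which the bonds change, the electronic energy at B3LYP-D3(BJ)/def2-SVP in the gas phase is 19.5 kcal/mol below the complex of the two partners, with H7-N4 at 1.01 Å (bond order 0.88), H1-C2 at 1.12 Å (0.87), H7-N7 at 2.00 Å (0.03), B1-H1 at 1.91 Å (0.07).

The path goes on beyond the point at 96% of that stretch: the energy there is still 14.4 kcal/mol above the minimum at the product end of the path. The path carries a reaction energy of -33.9 kcal/mol at B3LYP-D3(BJ)/def2-SVP in the gas phase, in electronic energy, between the minima at the two ends of the path.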